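`COC(=O)CC(C)(C)[c:3]1[n:5][s:6][c:7](=O)[o:9]1>>COC(=O)CC(C)(C)[C:3]#[N+:5][S-:6].O=[C:7]=[O:9]`

`CCC(=O)C(C)(C)[c:3]1[n:5][s:6][c:7](=O)[o:9]1>>CCC(=O)C(C)(C)[C:3]#[N+:5][S-:6].O=[C:7]=[O:9]`

The two reactions drawn here belong to one class: read from left to right, each is a loss of carbon dioxide from a 1,3,4-oxathiazol-2-one to a nitrile sulfide.

The single change between the two structures lies in one substituent: the (methoxycarbonyl)methyl member carries a methylene group bearing a methyl ester, and the propanoyl member carries in its place a ketone carbonyl bearing an ethyl group. In each member this group stands on a quaternary carbon that also bears two methyl groups. That quaternary carbon is bonded to C3, and it is the one atom between the changed group and the reacting atoms. Each reactant contains a five-membered ring of one sulfur, one nitrogen, one oxygen and two carbon atoms. Around this ring, C3 is bonded to N5, N5 to S6, S6 to C7, C7 to O9, and O9 to C3; C7 also bears an exocyclic oxygen. In both reactions as drawn, C3-O9 breaks and S6-C7 breaks, and no new bond forms between separate atoms. The ester carbonyl and the ketone carbonyl appear unchanged in the products. One product is the nitrile sulfide, with a triple bond C3-N5, a formal positive charge on N5 and a formal negative charge on the terminal S6. The other is carbon dioxide, made up of C7, O9 and the exocyclic oxygen.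

The zero of both barriers is the reactant at its lowest located minimum; no lower barrier is named where the two lie within 1.0 kcal/mol; both levels are asked on one set of geometries, optimised at B3LYP-D3(BJ)/def2-SVP; the barriers are told in electronic energy, in the gas phase.

At B3LYP/def2-SVP the calculation gives 33.3 kcal/mol for the (methoxycarbonyl)methyl member and 32.2 kcal/mol for the propanoyl member: the two lie 1.1 kcal/mol apart, and the propanoyl member has the lower barrier.

At B3LYP-D3(BJ)/def2-SVP one finds a barrier of 32.9 kcal/mol for the (methoxycarbonyl)methyl member and of 31.9 kcal/mol for the propanoyl member, a gap of 1.0 kcal/mol: too close to call.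

From B3LYP/def2-SVP to B3LYP-D3(BJ)/def2-SVP the (methoxycarbonyl)methyl member's barrier moves by -0.4 kcal/mol and the propanoyl member's by -0.3 kcal/mol; the gap, the propanoyl member's barrier less the (methoxycarbonyl)methyl member's, goes from -1.1 kcal/mol to -1.0 kcal/mol: a move of 0.1 kcal/mol.

Among 189 counted pairs that 157 reactions of the class form, the sizes of the moves have these medians: 0.2 kcal/mol for a barrier, 0.1 kcal/mol for a gap; for eight of ten gaps the move is 0.3 kcal/mol or less; counted over the 73 pairs whose gap is called at B3LYP/def2-SVP: the same order at B3LYP-D3(BJ)/def2-SVP in 62, the other order in none, too close to call in 11; the count holds this pair too.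

If a further pair of this class is in question, carry the gap over from B3LYP/def2-SVP to B3LYP-D3(BJ)/def2-SVP unchanged and allow 0.3 kcal/mol, which covers eight cases of ten; the barriers themselves move at least twice as far: 0.2 kcal/mol in the median against 0.1 kcal/mol; what is counted is how the change of level carries through a pair, not the error of either level.

The gap of this pair moves by 0.1 kcal/mol, which lies within the 0.3 kcal/mol of eight in ten; the order of the two is called at B3LYP/def2-SVP and too close to call at B3LYP-D3(BJ)/def2-SVP.

How often such an estimate holds was counted on some computed cases of the class; for further cases it may hold less often.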